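The forecaster could see the structures, the bonds that change, the level and the medium; it could see no number of the calculation. Partner A is `N[CH2:2][CH:1]([OH:8])CO`, which bears C1, C2, H8 and O8, and partner B is `[CH2:4]=[NH:9]`, which bears C4 and N9. In partner A, C1 carries the hydroxyl group of O8 and a hydroxymethyl group, and C2 is a methylene carbon bearing the amino group. In partner B, C4 is double-bonded to N9. Across the reaction C1-C2 and O8-H8 break, C4-C2 and N9-H8 form, C1-O8 rises to a double bond and C4-N9 drops to a single bond. So H8 ends on N9 and C2 ends on C4. What cannot be read off is how much this costs and how the saddle point looks.

The forecaster pictured a closed ring of six atoms at the transition state. The forecaster reasoned that a strong carbon-carbon bond must be largely broken before the new bonds are well formed. The forecaster argued that nothing in either partner was activated enough to make the climb cheap. The forecaster guessed a single figure for the barrier. C1-C2 was expected to be stretched beyond a normal single bond and short of severed. N9-H8 should be partly made by then. The forecaster reasoned that breaking of the carbon-carbon bond would lead and the new bonds would lag. The forecaster concluded that a roughly thermoneutral step should put the transition state near the middle of the path.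

Now the questions, one at a time. What does the saddle point cost? What follows is electronic energy at B3LYP-D3(BJ)/def2-SVP in the gas phase wherever nothing else is named, with each barrier counted from the complex of the two partners. A sceptic asks for more than one figure. The calculation offers a barrier of 68.6 kcal/mol in electronic energy above the complex of the two partners at M06-2X/def2-TZVP//B3LYP-D3(BJ)/def2-SVP in the gas phase. Beside it stands a barrier of 69.2 kcal/mol in electronic energy above the complex of the two partners at ωB97M-V/def2-TZVP//B3LYP-D3(BJ)/def2-SVP in the gas phase. The last figure is a barrier of 61.7 kcal/mol in electronic energy above the complex of the two partners at B3LYP-D3(BJ)/def2-SVP in the gas phase. The blind forecast of 42.0 kcal/mol for the barrier in electronic energy above the complex of the two partners at B3LYP-D3(BJ)/def2-SVP in the gas phase was 19.7 kcal/mol too low.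

Where does that energy go? What does each partner pay to reach its shape at the saddle point? The electronic distortion energy of partner B at B3LYP-D3(BJ)/def2-SVP in the gas phase, 7.0 kcal/mol, is smaller than that of partner A, 129.2 kcal/mol. Against that cost stands an electronic interaction energy of -80.5 kcal/mol between the two distorted partners at the transition state at B3LYP-D3(BJ)/def2-SVP in the gas phase.

Which partner's occupied orbital faces the other's empty one across the narrower gap? The gap from the HOMO of partner A to the LUMO of partner B at B3LYP-D3(BJ)/def2-SVP, 6.5 eV, is smaller than the gap from the HOMO of partner B to the LUMO of partner A at B3LYP-D3(BJ)/def2-SVP, 8.4 eV. Does charge cross between the partners? By bond order is meant the Wiberg bond order in the IAO basis, by charge the IAO charge. With that settled, partner A has taken up 0.18 e of charge at the transition state, and partner B has given up 0.18 e of charge at the transition state.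

Then the geometry. How far has the breaking carbon-carbon bond opened? The optimised structures have C1-C2 measuring 1.54 Å at the reactant end of the path and C1-C2 measuring 2.17 Å at the transition state. The forecast of 2.10 Å for C1-C2 was 0.07 Å too short, which counts as a hit.

How far has the hydrogen moved from its oxygen? The calculation has O8-H8 measuring 0.98 Å at the reactant end of the path and O8-H8 measuring 1.56 Å at the transition state. And how close has it come to the nitrogen? The path ends with N9-H8 measuring 1.02 Å at the product end of the path, and its saddle point has N9-H8 measuring 1.07 Å at the transition state. The forecast of 1.35 Å for N9-H8 was 0.28 Å too long.

Where on the path does the saddle point stand? Answering that takes one common measure for all four bonds. For the two carbon-carbon bonds, C4-C2 has made 28% of its change in bond order, and C1-C2 has made 53% of its change in bond order. For the two bonds to hydrogen, N9-H8 has made 74% of its change in bond order, and O8-H8 has made 78% of its change in bond order. The forecast that breaking of the carbon-carbon bond would lead does not hold: C1-C2 is ahead of C4-C2 but behind N9-H8. Is there any intermediate on the way? The path runs in one stage, and along the path O8-H8 and N9-H8 change together. The four forming and breaking bonds have made 58% of their change in bond order on average at the transition state. The blind forecast that the transition state would be central holds: the saddle point is central.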